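`CO[C:5]1=[C:9](COC(C)=O)[CH2:4][N:1]=[N:7][CH2:6]1>>CO[C:5]([C:9](COC(C)=O)=[CH2:4])=[CH2:6].[N:1]#[N:7]`

`CO[C:5]1=[C:9](Cl)[CH2:4][N:1]=[N:7][CH2:6]1>>CO[C:5]([C:9](Cl)=[CH2:4])=[CH2:6].[N:1]#[N:7]`

One class holds both reactions shown: taken from left to right as drawn, either one is a retro-Diels-Alder loss of dinitrogen from a 3,6-dihydropyridazine to a diene.

A single group separates the two structures: the acetoxymethyl member carries an acetoxymethyl group on C9, and the chloro member carries a chlorine atom on C9. On the left-hand side of each reaction stands one molecule, a six-membered ring. Its ring atoms run C4, N1, N7, C6, C5, C9, with double bonds at N7-N1 and C9-C5. On the right-hand side stand two molecules, an open-chain diene and dinitrogen. The bonds C4-N1 and C6-N7 break, and the ring is gone. C4-C9 rises to a double bond, and C5-C6 rises to a double bond. N7-N1 rises to a triple bond, and C9-C5 drops to a single bond. The diene is the carbon chain C4, C9, C5, C6, with C4 and C6 as its methylene ends. On the left-hand side, the changed group sits on the ring atom C9, next to C4, whose bond to N1 breaks, and two bonds from C6. On the right-hand side, it sits on C9 as an inner carbon of the diene, joined to C4 and C5. In the chloro member, chlorine is bonded directly to C9; in the acetoxymethyl member, a methylene carbon links C9 to the ester oxygen.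

Neither the kind of energy nor the level changes: each number is an electronic reaction energy at B3LYP-D3(BJ)/def2-SVP; in the solvent model no structure is relaxed again: reactants and products stand as optimised in the gas phase; for both members the reaction energy is taken between the separate, relaxed molecules of the two sides, right-hand side less left-hand side; a difference of 1.0 kcal/mol or less is too close to call; above that, the lower reaction energy is the more negative or less positive one. The acetoxymethyl member has a reaction energy of -32.5 kcal/mol in the gas phase, the chloro member one of -35.5 kcal/mol: a difference of 3.0 kcal/mol, and the chloro member lies lower. For the reaction energy in a conductor-like polarizable continuum model of acetonitrile the calculation returns -29.4 kcal/mol for the acetoxymethyl member and -32.4 kcal/mol for the chloro member: a difference of 3.0 kcal/mol, and the chloro member lies lower. The chloro member's reaction energy less the acetoxymethyl member's equals the energy of an exchange on paper, in which the chloro member's reaction runs forwards and the acetoxymethyl member's backwards. The shifts from the gas phase to the conductor-like model of acetonitrile are +3.1 kcal/mol (the acetoxymethyl member) and +3.1 kcal/mol (the chloro member); the difference is -3.0 kcal/mol both times: unchanged to the tenth. Within the class (315 counted pairs from 253 reactions), a reaction energy shifts by 3.2 kcal/mol in the median, a difference by 0.4 kcal/mol (sizes only); eight in ten differences change by 0.8 kcal/mol at most; a lower member can be named in the gas phase in 240 pairs: in the conductor-like model of acetonitrile the same member is lower in 221, the other in 1, and the call is too close in 18; that count includes this pair. On a further pair from this class, estimate the difference in the conductor-like model of acetonitrile by the one in the gas phase; eight times out of ten the two lie within 0.8 kcal/mol; the ranking is kept in 221 of 240 ranked pairs; for a single reaction energy the median shift is 3.2 kcal/mol, two times the difference's 0.4 kcal/mol or more; the accuracy of the continuum model is not what these counts test. In this pair the difference is the same to the tenth at both settings, within the rule's 0.8 kcal/mol; in the gas phase as in the conductor-like model of acetonitrile, the lower reaction energy belongs to the chloro member.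

How often such an estimate holds was counted on some computed cases of the class; for further cases it may hold less often.

B3LYP-D3(BJ)/def2-SVP puts the gas-phase reaction energies too high: on the same geometries ωB97M-V/def2-TZVP gives -38.6 kcal/mol for the acetoxymethyl member and -41.5 kcal/mol for the chloro member.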